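Let us begin at the reactant end of the path, with the two partners on the board. Here is the whole step as drawn: `CC(=O)[N-:8]/[N+:2](C)=[N:4]/C.CC[C:7]#[C:6]C>>CC[C:7]1=[C:6](C)[N:4](C)[N:2](C)[N:8]1C(C)=O`.

As drawn, from left to right, this step is a 1,3-dipolar cycloaddition of an azimine to an alkyne.

Take the left partner, `C/[N:4]=[N+:2](\C)[N-:8]C(C)=O`, atom by atom. We have a chain of three nitrogens: N8, N2 and N4. N8 carries the acetyl group and the formal negative charge. N2, in the middle, carries a methyl group and the formal positive charge. N4 carries the other methyl group and is joined to N2 by a double bond. The right partner, `C[C:6]#[C:7]CC`, has a triple bond between C6 and C7, with a methyl group on C6 and an ethyl group on C7.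

Now the drawn product, `CC[C:7]1=[C:6](C)[N:4](C)[N:2](C)[N:8]1C(C)=O`. Its ring holds five atoms: N2, N4, C6, C7 and N8. Two bonds form, N4-C6 and N8-C7, one at each end of the nitrogen chain. N4-N2 drops to a single bond. C6-C7 is drawn triple on the left of the arrow and double on the right. So two matters stand open, the place of the transition state and the timing of the two new bonds, and we take each when the path reaches it.

Now we fix our terms. The level is B3LYP-D3(BJ)/def2-SVP in the gas phase and the energies are given in electronic energy, unless something else is named; a barrier is counted from the complex of the two partners. Bond orders are Wiberg bond orders in the IAO basis.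

Our eyes go to the two pairs of atoms, N4 with C6 and N8 with C7. At 3% of the stretch of the path in which the bonds change the electronic energy at B3LYP-D3(BJ)/def2-SVP in the gas phase is 8.2 kcal/mol above the complex of the two partners, with N4-C6 at 2.61 Å (bond order 0.06), N8-C7 at 2.60 Å (0.06).

Where does the transition state lie? The transition state comes at 40% of the stretch of the path in which the bonds change.

How high is it? The calculation gives a 15.1 kcal/mol barrier in electronic energy above the complex of the two partners at B3LYP-D3(BJ)/def2-SVP in the gas phase, and beside it stands an 18.6 kcal/mol barrier in electronic energy above the complex of the two partners at ωB97M-V/def2-TZVP//B3LYP-D3(BJ)/def2-SVP in the gas phase.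

How far have the bond changes come there? Judged by how far the bond changes have come, the transition state is early.

Which of N4-C6 and N8-C7 has come further at the transition state? N4-C6 and N8-C7 are about equally far along at the transition state.

Back to N4 and C6, and to N8 and C7. At 48% of the stretch of the path in which the bonds change the electronic energy at B3LYP-D3(BJ)/def2-SVP in the gas phase is 14.2 kcal/mol above the complex of the two partners, with N4-C6 at 2.08 Å (bond order 0.43), N8-C7 at 2.11 Å (0.38). At 48% of that stretch the path is not yet at its end: the energy there lies 62.7 kcal/mol above the minimum at the product end of the path. Over the whole path the calculation gives a reaction energy of -48.5 kcal/mol in electronic energy between the minima at the two ends of the path at B3LYP-D3(BJ)/def2-SVP in the gas phase.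

Do N4-C6 and N8-C7 change one after the other, or together? Along the path N4-C6 and N8-C7 change together. N4-C6 is half changed at 55% of the stretch of the path in which the bonds change, and N8-C7 is half changed at 56% of that stretch.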